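In the step as drawn, `C/[N:6]=[C:9](\C(F)(F)F)[CH-:2][N+:5]#[C:7]C1CCCC1>>C[n:6]1[c:9](C(F)(F)F)[cH:2][n:5][c:7]1C1CCCC1`, a methyl group sits on N6, a trifluoromethyl group on C9 and a cyclopentyl group on C7, while C2, next to C9, carries one hydrogen. The step drawn here, read from left to right, is a ring closure of a C-imidoyl nitrile ylide to an imidazole. On the left stands one open-chain molecule, `C/[N:6]=[C:9](/[CH-:2][N+:5]#[C:7]C1CCCC1)C(F)(F)F`, whose reacting atoms run in the line N6, C9, C2, N5, C7. Its formal charges are a plus on N5 and a minus on C2. N6 is joined to C9 by a double bond, and C7 is the carbon end of a triple bond to N5. On the right stands one neutral molecule, `C[n:6]1[c:9](C(F)(F)F)[cH:2][n:5][c:7]1C1CCCC1`, a five-membered ring of two nitrogens and three carbons. The new bond is C7-N6, which links the two ends of the line. No bond breaks as drawn, and the other changes are changes of drawn order. C9-N6 drops to a single bond. C2-C9 rises to a double bond. C7-N5, triple on the left, is double on the right. The formal plus on N5 and the formal minus on C2 are gone on the right. In the product, the methyl-bearing N6 stands between the carbons that bear the cyclopentyl and trifluoromethyl groups. The two reaction energies told here are taken between the reactant and the product, each at its lowest located minimum, as the product side's energy less the reactant side's; the class is one in which one molecule becomes another; the level is B3LYP-D3(BJ)/def2-SVP in the gas phase, for geometries and harmonic frequencies too. This step's reaction energy is -61.5 kcal/mol in electronic energy and -58.7 kcal/mol with zero-point energy: a correction of +2.8 kcal/mol. Zero-point energy is what vibrations hold even at absolute zero, and the correction is its change from the reactant side to the product side; as many molecules leave as entered, and what changes is how stiff the vibrations are. For the 17,607 computed steps of whatever class in which one molecule becomes another, the largest with 26 non-hydrogen atoms, 0.0 kcal/mol is the median correction, and from -0.9 kcal/mol to +1.9 kcal/mol lie four in five; without a class to go by, the rule by the count of molecules gives the estimate: the electronic reaction energy itself, with a margin of 1.9 kcal/mol. The 77 steps counted for this class have their median correction at +3.0 kcal/mol, and four in five of the corrections lie between +2.7 kcal/mol and +3.3 kcal/mol; the step told here stands inside that range. The reaction energy with zero-point energy of a further step of this class is estimated as its electronic reaction energy plus 3.0 kcal/mol, the margin being 0.3 kcal/mol, and at least four in five of the counted corrections lie that near the median; it is the correction's spread that the margin measures: how accurate the reaction energy is at this level is another matter. On this step the rule by the count of molecules adds nothing: -61.5 kcal/mol against -58.7 kcal/mol computed, 2.8 kcal/mol apart, outside the count's margin of 1.9 kcal/mol. With the class's median instead, -61.5 kcal/mol plus 3.0 kcal/mol makes -58.5 kcal/mol, 0.2 kcal/mol away from the computed -58.7 kcal/mol, inside the class's margin of 0.3 kcal/mol; on this step the class's rule is the closer of the two. On the same geometries the more reliable ωB97M-V/def2-TZVP gives this step an electronic reaction energy of -69.4 kcal/mol.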